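`COc1ccc(-c2ccc(-[c:3]3[n:8][s:1][c:2](=O)[o:6]3)o2)cc1>>COc1ccc(-c2ccc([C:3]#[N+:8][S-:1])o2)cc1.O=[C:2]=[O:6]`

`O=[c:2]1[o:6][c:3](-c2ccc(-c3cc(F)cc(F)c3)o2)[n:8][s:1]1>>O=[C:2]=[O:6].Fc1cc(F)cc(-c2ccc([C:3]#[N+:8][S-:1])o2)c1`

Read from left to right, both reactions drawn here are of one class: each is a loss of carbon dioxide from a 1,3,4-oxathiazol-2-one to a nitrile sulfide.

Same core in the 4-methoxyphenyl member and the 3,5-difluorophenyl member: a five-membered heterocycle with one sulfur, one nitrogen, one oxygen and two carbons, plus a carbonyl oxygen outside the ring. Going round the ring: S1, C2, O6, C3, N8, then back to S1. C2 is the carbonyl carbon, between S1 and O6. C3 lies between O6 and N8 and bears a furan ring, attached through a furan carbon next to the furan oxygen.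

Bond changes, the same for both: C3-O6 breaks and S1-C2 breaks. Two bonds break, none forms, and the ring comes apart into two fragments. N8-S1 stays in place. C3-N8 ends up drawn as a triple bond, C2-O6 as a double bond. C3, N8 and S1 stay with the furan as the nitrile sulfide, drawn with a positive charge on N8 and a negative charge on S1. C2, O6 and the carbonyl oxygen leave as carbon dioxide.

The one change is the aryl group on the other furan carbon next to the furan oxygen. The 4-methoxyphenyl member has a phenyl ring with a methoxy group para to the furan link. The 3,5-difluorophenyl member has a phenyl ring with two fluorines, both meta to that link. This group sits on no reacting atom and next to none; the furan ring stands between it and C3.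

Two barriers that lie 1.0 kcal/mol or less apart count as too close to call; both members' barriers are counted from the reactant at its lowest located minimum; each structure is the one optimised at B3LYP-D3(BJ)/def2-SVP, whatever the level of its energy; electronic energy and the gas phase hold for every barrier here.

The 4-methoxyphenyl member's barrier stands at 34.4 kcal/mol and the 3,5-difluorophenyl member's at 35.4 kcal/mol at B3LYP-D3(BJ)/def2-SVP: 1.0 kcal/mol apart, and so too close to call.

The barriers at B3LYP-D3(BJ)/def2-TZVP are 33.4 kcal/mol for the 4-methoxyphenyl member and 35.2 kcal/mol for the 3,5-difluorophenyl member; between the two lies a gap of 1.8 kcal/mol, the 4-methoxyphenyl member being the lower.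

Between B3LYP-D3(BJ)/def2-SVP and B3LYP-D3(BJ)/def2-TZVP the two barriers move by -1.0 kcal/mol (the 4-methoxyphenyl member) and -0.2 kcal/mol (the 3,5-difluorophenyl member); the gap, the 3,5-difluorophenyl member's barrier less the 4-methoxyphenyl member's, goes from +1.0 kcal/mol to +1.8 kcal/mol: a move of 0.8 kcal/mol.

Among 189 counted pairs that 157 reactions of the class form, barriers move by 0.6 kcal/mol in the median, gaps by 0.2 kcal/mol, each taken without its sign; in eight of ten pairs the gap moves by 0.4 kcal/mol at most; among the 73 pairs with a called gap at B3LYP-D3(BJ)/def2-SVP the order is the same at B3LYP-D3(BJ)/def2-TZVP for 72, the other way round for none and too close to call for 1; this pair is among those counted.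

When a further pair of the class is taken up, the gap at B3LYP-D3(BJ)/def2-TZVP is usually found within 0.4 kcal/mol of the gap at B3LYP-D3(BJ)/def2-SVP; against a gap's 0.2 kcal/mol, a barrier's own median move is 0.6 kcal/mol: twice as much or more; the 0.4 kcal/mol comes from the spread of the gaps' moves and holds nothing of the error of either level.

This pair's gap moves by 0.8 kcal/mol, beyond the 0.4 kcal/mol that eight of ten keep; the order of the two is too close to call at B3LYP-D3(BJ)/def2-SVP and called at B3LYP-D3(BJ)/def2-TZVP, with the 4-methoxyphenyl member the lower.

How often such an estimate holds was counted on some computed cases of the class; for further cases it may hold less often.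

With the geometries unchanged, a better level, ωB97M-V/def2-TZVP, gives barriers of 41.8 kcal/mol for the 4-methoxyphenyl member and 43.9 kcal/mol for the 3,5-difluorophenyl member.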